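`COC(=O)c1ccc([SiH2:2][C:9](C)=[O:7])cc1`

Reacting centre: the silicon, Si2, sits directly on a carbonyl carbon, C9. C9 carries a methyl group as its third substituent, and O7 is its carbonyl oxygen. Si2 also carries two hydrogens and a benzene ring. Para to silicon on that ring stands a methyl ester group. As drawn, the step is `COC(=O)c1ccc([SiH2:2][C:9](C)=[O:7])cc1>>COC(=O)c1ccc([SiH2:2][O:7][C:9]C)cc1`. The step drawn here, read from left to right, is a 1,2-shift of silicon from carbon to oxygen in an acylsilane.

Notes on the reactant, for later. It is one neutral molecule, and no partner or other reagent is drawn, so everything here happens inside it. There are two carbonyl groups in it, and it pays to keep them apart. The one in the ester group takes no part in the change. The reacting one is the carbonyl next to silicon, C9 and O7. In the reactant O7 is bonded to C9 alone, and Si2 and O7 share no bond.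

Now the bonds to track, all among those three atoms. Si2-O7 forms, a new bond from silicon to the carbonyl oxygen. Si2-C9 breaks, and with it the link between silicon and the acyl carbon. C9-O7 drops to a single bond. The methyl group on C9, the hydrogens on Si2, the benzene ring and the ester group keep all their bonds.

What is new in the product, `C[C:9][O:7][SiH2:2]c1ccc(C(=O)OC)cc1`: O7 now bridges Si2 and C9, and Si2 has O7 as its fourth neighbour. C9 bears two neighbours, the methyl carbon and O7, which makes it a carbene carbon as drawn.

The geometries come from B3LYP-D3(BJ)/def2-SVP; the barriers, electronic energies in the gas phase, count from the reactant at its lowest located minimum. This step's barrier reads 27.5 kcal/mol at M06-2X/def2-TZVP and 27.3 kcal/mol at ωB97M-V/def2-TZVP, a move by -0.2 kcal/mol. Among the 77 steps of its class computed alike the median move is -0.2 kcal/mol; between -0.4 kcal/mol and 0.0 kcal/mol lie eight of ten: this step lies inside that span. The class's median move, -0.2 kcal/mol, is small: what counts on a next step of this class computed alike is the allowance: the barrier at M06-2X/def2-TZVP with the median added came within 0.2 kcal/mol of the barrier at ωB97M-V/def2-TZVP in eight of ten or more of these steps. On this step itself 27.5 kcal/mol with the median added gives 27.3 kcal/mol, 0.0 kcal/mol from the 27.3 kcal/mol at ωB97M-V/def2-TZVP: within that allowance; without the median added the miss is 0.2 kcal/mol; this step is itself among the 77 steps counted.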